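When the ring nitrogen of this substrate meets the fluorobenzyl bromide, what does the saddle point between them look like, and how high does it stand? Let us put the step on the board: `[nH]1c(=O)n(c2[n:7]cc(cc12)C)-c1ccccc1F.c1cc([CH2:5][Br:3])ccc1F>>c1(ccccc1F)-n1c2c([nH]c1=O)cc(c[n+:7]2[CH2:5]c1ccc(cc1)F)C.[Br-:3]`.

The change drawn is an SN2 attack on an alkyl halide by a pyridine-type ring nitrogen.

We read the drawing slowly. The substrate is a six-membered ring fused to a five-membered ring, and the five-membered ring carries a carbonyl group. Its ring atoms include a nitrogen bearing hydrogen and a nitrogen bearing the fluorinated phenyl ring. N7 has a hydrogen-bearing ring carbon on one side and a fusion carbon on the other, and that fusion carbon is bonded to the nitrogen with the fluorinated phenyl ring. C5 is a methylene carbon between Br3 and the other fluorinated ring. N7-C5 forms and C5-Br3 breaks. In the product N7 carries a formal positive charge, and bromide stands alone as an anion.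

Now we need our terms: charges and Wiberg bond orders are those of GFN2-xTB. What do the two reacting bonds look like at the transition state? In the fluorobenzyl bromide we have a C5-Br3 distance of 1.97 Å at the start of the path. The saddle point shows lengths of 1.95 Å for N7-C5 and 2.63 Å for C5-Br3 at the transition state, with N7-C5-Br3 at 165° at the saddle point. Against that stands an N7-C5 distance of 1.49 Å at the path's end.

How much of each bond is present at the saddle point? We find N7-C5 with a bond order of 0.37 in the transition structure and C5-Br3 with a bond order of 0.42. Which partner gives electrons? The substrate has given up charge at the transition state, and the fluorobenzyl bromide has taken up charge at the transition state.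

That leaves the height, and we fix our convention. Gas-phase electronic energy is meant, counted from the partners' complex, where nothing else is named. OrbMol v2 (a neural network potential) provided energies and structures. For this step we arrive at a 33.2 kcal/mol barrier. The barrier comes from one starting conformer. The potential was trained to match ωB97M-V with def2-TZVPD.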